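Start with the drawn structures. The methyl member is `C[c:2]1o[c:6](N)[cH:8][c:5]1C` and the amino member is `C[c:2]1o[c:6](N)[cH:8][c:5]1N`. Each is a five-membered ring holding one oxygen, and that oxygen is flanked by C2 and C6. C2 carries a methyl group, C6 an amino group, C8 a hydrogen. The one change is the group on C5. C5 takes no part in the new bond, but it is joined directly to C2 and to C8. In the step, written for the methyl member as `C[c:2]1o[c:6](N)[cH:8][c:5]1C>>C[C@@:2]12O[C@:6]1(N)[CH:8]=[C:5]2C`, the bond C6-C2 forms across the ring. C2 and C6 make a ring of three atoms with the oxygen, which is a spectator, while the bonds that change make the larger ring of C2, C5, C8 and C6.

What would a chemist expect from this alone? The forecaster reasoned that a second amino group would push electron density into a ring that already has plenty, and that this would make the starting material less stable than its methyl counterpart. It reasoned further that the transition state would carry enamine-like character at C5 and C8, which an amino group on C5 should stabilize. The methyl group was expected to offer only weak help. The forecaster concluded that the amino compound would have the easier climb, by a moderate margin.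

Before the energies, the convention: what follows is electronic energy at ωB97M-V/def2-TZVP on geometries from B3LYP-D3(BJ)/def2-SVP in the gas phase wherever nothing else is named, with each barrier counted from the minimum at the reactant end of the path. On the order of the two barriers, the blind forecast that the amino member would have the lower barrier holds: the barrier in electronic energy above the minimum at the reactant end of the path at ωB97M-V/def2-TZVP//B3LYP-D3(BJ)/def2-SVP in the gas phase for the methyl member, 86.2 kcal/mol, is higher than that for the amino member, 75.6 kcal/mol. According to the calculation, the barrier in electronic energy above the minimum at the reactant end of the path at ωB97M-V/def2-TZVP//B3LYP-D3(BJ)/def2-SVP in the gas phase of the amino member lies 10.6 kcal/mol below that of the methyl member. On the size of that difference, the blind forecast of 2.5 kcal/mol for the gap by which the amino member would lie below the other, both barriers taken in electronic energy above the minimum at the reactant end of the path at ωB97M-V/def2-TZVP//B3LYP-D3(BJ)/def2-SVP in the gas phase, came out 8.1 kcal/mol too small.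

Now the two transition states. For the terms used, by bond order is meant the Wiberg bond order in the IAO basis, by charge the IAO charge, at B3LYP-D3(BJ)/def2-SVP. The calculation finds that the transition state is early in both members. The new bond is the natural place to look, and here the two members are about the same in the C6-C2 distance and the charge on C6, all at the transition state. C2 is the reacting atom next to the changed group, and there the charge on C2 at the transition state of the methyl member, -0.02 e, is more positive than that at the transition state of the amino member, -0.05 e. As for where the step ends, the calculation gives that the reaction energy in electronic energy between the minima at the two ends of the path at ωB97M-V/def2-TZVP//B3LYP-D3(BJ)/def2-SVP in the gas phase for the amino member, 56.0 kcal/mol, is lower than that for the methyl member, 62.5 kcal/mol. On the geometry's own method the calculation gives a barrier for the methyl member of 88.1 kcal/mol in electronic energy above the minimum at the reactant end of the path at B3LYP-D3(BJ)/def2-SVP in the gas phase. For the other compound it gives a barrier for the amino member of 77.0 kcal/mol in electronic energy above the minimum at the reactant end of the path at B3LYP-D3(BJ)/def2-SVP in the gas phase.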